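Where does the hydrogen stand, between the carbon it leaves and the carbon it reaches, at the top of this step? Let us put the reaction on the board: `C[C:3]#[N+:6][CH-:10]/[C:1](C)=[C:8](/Oc1ccccc1)[CH3:5]>>C/[CH:3]=[N:6]/[CH:10]=[C:1](/C)[C:8](Oc1ccccc1)=[CH2:5]`. The step drawn here, read from left to right, is a [1,6] shift of hydrogen from a methyl group, cis to the dipole on the far carbon of the vinyl group, to the nitrile carbon of a C-vinyl nitrile ylide, giving a 2-azatriene.

We start by reading the left side. C3 is the nitrile carbon: it carries a methyl group and has a triple bond to N6, which bears the formal positive charge. Next to N6 comes C10, with the formal negative charge. C10 is joined to C1, which carries a methyl group of its own and has a double bond to C8. C8 holds a phenoxy group and the methyl carbon C5, and H5 is one of the hydrogens on C5.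

On the right, the former H5 stands on C3 and C5 has become a methylene end. One bond forms, H5-C3, and one breaks, H5-C5. In the drawing, C5-C8 rises to a double bond, C1-C10 rises to a double bond, C8-C1 drops to a single bond and C3-N6 drops from a triple to a double bond.

That leaves us with some open questions. How far has each bond to H5 come at the saddle point? What does the chain look like there? Does H5 change its charge on the way across? And how high is the climb?

For the language of bonds, by bond order is meant the Wiberg bond order in the IAO basis, by charge the IAO charge, at B3LYP-D3(BJ)/def2-SVP. The bond that breaks starts with H5-C5 measuring 1.11 Å at the reactant end of the path, and the one that forms ends with H5-C3 measuring 1.11 Å at the product end of the path. The saddle point, with a single imaginary frequency of 1010i cm-1, has H5-C3 at 1.46 Å and H5-C5 at 1.30 Å at the transition state. In terms of progress, H5-C5 stands at 42% of its change in bond order, and H5-C3 stands at 40% of its change in bond order. H5-C5 and H5-C3 are about equally far along at the transition state. This is a central transition state, and the path runs in one stage.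

Now the chain. The optimised structure has a C5-C8 bond order of 1.23 at the transition state, a C8-C1 bond order of 1.45 and a C1-C10 bond order of 1.29. N6-C10, drawn single on both sides, comes in with an N6-C10 bond order of 1.41.

What about the travelling atom itself? The calculation has H5 with a charge of 0.13 e at the reactant end of the path and H5 with a charge of 0.13 e at the transition state.

We turn to the energies. Energies are given in free energy (harmonic, 1 M) at PBE0-D3(BJ)/def2-SVP//B3LYP-D3(BJ)/def2-SVP in the gas phase and a barrier is counted from the minimum at the reactant end of the path, unless something else is named. How much does the climb depend on the method? One set of structures, the saddle point and the minima on both sides as optimised at B3LYP-D3(BJ)/def2-SVP, gives a barrier in free energy (harmonic, 1 M) above the minimum at the reactant end of the path in the gas phase of 9.0 kcal/mol at B3LYP-D3(BJ)/def2-SVP, 10.9 kcal/mol at B3LYP/6-31G(d), 12.6 kcal/mol at M06-2X/6-311+G(d,p), 11.7 kcal/mol at ωB97X-D/def2-TZVP and 7.6 kcal/mol at PBE0-D3(BJ)/def2-SVP.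

And where does the step end? The path closes with a -17.5 kcal/mol reaction energy between the minima at the two ends of the path, in free energy (harmonic, 1 M) at PBE0-D3(BJ)/def2-SVP//B3LYP-D3(BJ)/def2-SVP in the gas phase.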